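Two new bonds have to be made in `COC(=O)[N:8]=[N+:4]=[N-:5].N#CC[CH:3]=[CH2:6]>>COC(=O)[N:8]1[N:4]=[N:5][C@H:3](CC#N)[CH2:6]1`: N8-C6 and N5-C3. N8-N4 drops to a single bond, and C6-C3 drops to a single bond. On the left stands the azide `COC(=O)[N:8]=[N+:4]=[N-:5]`, with N8 carrying the methoxycarbonyl group and N4 sitting between N8 and N5. Beside it stands the alkene `[CH2:6]=[CH:3]CC#N`: C3 carries the cyanomethyl group and C6 is the bare methylene end. On the right stands `COC(=O)[N:8]1[CH2:6][C@@H:3](CC#N)[N:5]=[N:4]1`, a five-membered ring with three nitrogens and two carbons. As drawn, N8 is bonded to N4 and C6, C3 is bonded to N5 and C6, and N4 and N5 share a double bond. C6 is still a methylene in the ring, now bonded to N8 and C3. The methoxycarbonyl group stays on N8, the cyanomethyl group stays on C3, and the cyano group is drawn alike on both sides. Both of these larger groups sit outside the new ring.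

The step drawn here, read from left to right, is a 1,3-dipolar cycloaddition of an azide to an alkene.

What a chemist planning this ring wants next is the cost of the climb and the place of its top. For the numbers, barriers are counted from the complex of the two partners; unless something else is named they are given in electronic energy, in the gas phase, at B3LYP-D3(BJ)/def2-SVP. For the bonds, bond orders are Wiberg bond orders in the IAO basis.

The atoms to watch are N8 and C6, and N5 and C3. In the calculation, the point at 23% of the stretch of the path in which the bonds change has an electronic energy at B3LYP-D3(BJ)/def2-SVP in the gas phase of 18.9 kcal/mol above the complex of the two partners, with 2.33 Å for N8-C6 (bond order 0.14), 2.44 Å for N5-C3 (0.13).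

How high is the top of the climb? The calculation gives a barrier of 22.6 kcal/mol above the complex of the two partners, in electronic energy at B3LYP-D3(BJ)/def2-SVP in the gas phase. Beside it stands a barrier of 27.3 kcal/mol above the complex of the two partners, in electronic energy at ωB97M-V/def2-TZVP//B3LYP-D3(BJ)/def2-SVP in the gas phase.

Where does the transition state lie on the stretch? 45% of the stretch of the path in which the bonds change lies before the transition state.

How far have the two forming bonds come at the transition state? The two forming bonds have made 35% of their change in bond order at the transition state, on average: by that measure (under 40% early, over 60% late) it is early; where it lies on the way, in per cent of the stretch, is another measure. The path runs in one stage.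

Over the top of the climb, the atoms to look at again are N8 and C6, then N5 and C3. The point at 99% of the stretch of the path in which the bonds change has an electronic energy at B3LYP-D3(BJ)/def2-SVP in the gas phase of 10.7 kcal/mol below the complex of the two partners, with 1.58 Å for N8-C6 (bond order 0.90), 1.57 Å for N5-C3 (0.93).

The path goes on beyond the point at 99% of that stretch: the energy there is still 8.2 kcal/mol above the minimum at the product end of the path. The step has a reaction energy between the minima at the two ends of the path, in electronic energy at B3LYP-D3(BJ)/def2-SVP in the gas phase that comes to -18.9 kcal/mol.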